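In `CC(C)(C)[C:3]#[N+:4][N-:9]C.CC(=O)[C:6]#[CH:5]>>CC(=O)[c:6]1[c:3](C(C)(C)C)[n:4][n:9](C)[cH:5]1`, a tert-butyl group sits on C3, a methyl group on N9 and an acetyl group on C6, while C5 carries one hydrogen and N4 carries no substituent. One reactant is an open chain of three atoms, C3, N4 and N9, drawn with a triple bond between C3 and N4, a formal positive charge on N4 and a formal negative charge on N9. The other is a small ketone: its acetyl group stands directly on C6, one end of the carbon-carbon triple bond, and C5 is the terminal carbon of that bond. The two molecules join at both ends of the chain: C3-C6 forms between the tert-butyl-bearing carbon and the acetyl-bearing carbon, and N9-C5 forms between the methylated nitrogen and the terminal carbon. No bond breaks as drawn. C3-N4 and C6-C5, both drawn triple in the reactants, are no longer triple in the product, and the formal charges on N4 and N9 are gone. New in the product is a neutral five-membered ring of C3, N4, N9, C5 and C6, with its two nitrogen atoms side by side.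

For this reaction's class there is a card (a summary in numbers, counted over reactions of one class), made from 33 reactions that we computed ourselves; as drawn, each is a 1,3-dipolar cycloaddition of a nitrile imine to an alkyne; they all pair a nitrile imine with a terminal alkyne; where a reaction has more than one path, the card counts the one that bonds the substituted carbon of the alkyne to the carbon end of the dipole; they have 10 to 15 non-hydrogen atoms in all. A barrier counts from the separated molecules; all energies are electronic, at ωB97M-V/def2-TZVP//B3LYP-D3(BJ)/def2-SVP in the gas phase. Half of the card's barriers lie under 5.5 kcal/mol, half over it; the middle eight tenths reach from 1.5 kcal/mol to 9.4 kcal/mol. On its own members, one left out at a time, the card's estimate errs by 2.3 kcal/mol on the mean and stays within two kcal/mol for 52% of them. This reaction's own estimate, made without it, is 5.7 kcal/mol. For this reaction the calculation gives a barrier of -0.4 kcal/mol. Counted from the separated molecules this barrier is negative: the two first bind to a complex, and the saddle point still lies below where they started. Against the card's middle eight tenths this barrier lies under the span's lower end. The estimate stands 6.1 kcal/mol too high, which is larger than the 2.3 kcal/mol that the card errs by on the mean. At the saddle point, C3-C6 measures 2.32 Å to 2.47 Å in eight of ten of the card's reactions, 2.36 Å by the card's estimate and 2.57 Å in the calculation; N9-C5 measures 2.28 Å to 2.45 Å in eight of ten of the card's reactions, 2.38 Å by the card's estimate and 2.19 Å in the calculation.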